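`CO[C@H:9]1[CH:1]=[C:4](C[Si](C)(C)C)[C:5]1=O>>CO/[CH:9]=[CH:1]\[C:4](C[Si](C)(C)C)=[C:5]=O`

`CO[C@H:9]1[CH:1]=[C:4](C=O)[C:5]1=O>>CO/[CH:9]=[CH:1]\[C:4](C=O)=[C:5]=O`

Each of the two reactions drawn here, read from left to right, is an electrocyclic ring opening of a cyclobutenone to a vinylketene.

The ring and the bond changes stay the same in the (trimethylsilyl)methyl member and the formyl member. Each starts from a four-membered ring ketone that carries a methoxy group. Going round the ring, C5 is the carbonyl carbon, C4 and C1 are the two alkene carbons, and C9 is the saturated carbon that holds the methoxy group and one hydrogen and closes the ring back onto C5. C5-C9 breaks, and that opens the ring. No bond forms between atoms that were unconnected in the reactant. C5-C4 rises to a double bond, and C5 keeps its oxygen. C1-C9 rises to a double bond. C4-C1 drops to a single bond. The one group that differs stands directly on C4, an atom of both C5-C4 and C4-C1, and next to C5, one end of the breaking bond. In the (trimethylsilyl)methyl member it is a methylene carrying a trimethylsilyl group; in the formyl member it is a formyl group. Each product is an open chain: a ketene at C5-C4, with the varied group still on C4, and a methoxy-bearing alkene at C1-C9 attached to C4.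

Both members' barriers are counted from the reactant at its lowest located minimum; the level and the medium stay the same throughout: B3LYP-D3(BJ)/def2-SVP, in the gas phase; no lower barrier is named where the two lie within 1.0 kcal/mol; both kinds of energy are asked on one set of geometries, optimised at B3LYP-D3(BJ)/def2-SVP, with the harmonic frequencies from there; zero-point-corrected means that the zero-point energy of the harmonic vibrations is added to the electronic energy.

The (trimethylsilyl)methyl member's barrier stands at 34.9 kcal/mol and the formyl member's at 28.5 kcal/mol in electronic energy; the gap is 6.4 kcal/mol, and the lower barrier is the formyl member's.

The barriers in the zero-point-corrected energy are 32.9 kcal/mol for the (trimethylsilyl)methyl member and 26.9 kcal/mol for the formyl member: the formyl member has the lower one, by 6.0 kcal/mol.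

Between electronic energy and the zero-point-corrected energy the two barriers move by -2.0 kcal/mol (the (trimethylsilyl)methyl member) and -1.6 kcal/mol (the formyl member): the gap (the formyl member's barrier less the (trimethylsilyl)methyl member's) goes from -6.4 kcal/mol to -6.0 kcal/mol and so moves by 0.4 kcal/mol.

Taking the counted pairs of the class together, 350 pairs of 307 reactions, barriers move by 1.7 kcal/mol in the median, gaps by 0.1 kcal/mol, each taken without its sign; in eight of ten pairs the gap moves by 0.2 kcal/mol at most; 237 of the pairs have a gap that is called in electronic energy: in the zero-point-corrected energy the order is kept in 230 of these, turned round in none and too close to call in 7; this pair is one of those counted.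

When a further pair of the class is taken up, the gap in electronic energy stands for the gap in the zero-point-corrected energy, give or take 0.2 kcal/mol in eight cases of ten; against a gap's 0.1 kcal/mol, a barrier's own median move is 1.7 kcal/mol: twice as much or more; how true the harmonic treatment is lies outside these numbers.

For this pair the gap's move is 0.4 kcal/mol: beyond the 0.2 kcal/mol of eight in ten; the order of the two holds, with the formyl member the lower in electronic energy as in the zero-point-corrected energy.

How often such an estimate holds was counted on some computed cases of the class; for further cases it may hold less often.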